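The reactant `CO[C:3]1=[C:1](OC)[C@H:9](OC(F)(F)F)[C:7]1=O` is a four-membered ring, a cyclobutenone. C7 carries the carbonyl oxygen. C3 and C1 are joined by the ring double bond, and each of them bears a methoxy group. C9 is the saturated ring carbon: it bears a hydrogen and the trifluoromethoxy group, and it is bonded to both C7 and C1.

Two paths lead away from this one structure, and they make the same changes. C7-C9 breaks and the ring opens. C7-C3 rises to a double bond, which leaves C7 as the ketene carbon. C1-C9 rises to a double bond, and C3-C1 drops to a single bond. Every group stays on its carbon, so reactant and product are isomers. The paths go by the name of the new alkene. The E-alkene path gives `COC(=C=O)/C(=C\OC(F)(F)F)OC`, and the Z-alkene path gives `COC(=C=O)/C(=C/OC(F)(F)F)OC`.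

From the structures one would expect the choice to rest on the sense in which C9 rotates as C7-C9 breaks. The forecaster pictured the Z-alkene as the product of outward rotation, with the trifluoromethoxy group away from C3 and the ketene. The forecaster pictured the E-alkene as the product of inward rotation, with that group turned toward them. The forecaster reasoned that a substituent with lone pairs on the breaking carbon should rotate outward. The forecaster thought that inward rotation would push the lone pairs into the filling end lobe of the new pi system and raise its energy. Outward rotation should let them donate into the empty part of that system. The forecaster argued that the fluorines would pull on the oxygen and would leave a much weaker donor than a plain alkoxy group. The forecaster reasoned that the group would also take up more room than the hydrogen and would press against C3 and its methoxy on the inward path. The forecaster expected that the Z-alkene path would have the lower barrier, and that the gap would be smaller than a plain alkoxy group would give.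

Energies are given in electronic energy at ωB97M-V/def2-TZVP//B3LYP-D3(BJ)/def2-SVP in the gas phase, unless something else is named, and a barrier is counted from the minimum at the reactant end of the path. The blind forecast that the Z-alkene path would have the lower barrier holds: the barrier in electronic energy above the minimum at the reactant end of the path at ωB97M-V/def2-TZVP//B3LYP-D3(BJ)/def2-SVP in the gas phase on the Z-alkene path, 31.4 kcal/mol, is lower than that on the E-alkene path, 37.9 kcal/mol. On the size of the separation, the blind forecast of 7.0 kcal/mol for the gap by which the Z-alkene path would lie below the other, both barriers taken in electronic energy above the minimum at the reactant end of the path at ωB97M-V/def2-TZVP//B3LYP-D3(BJ)/def2-SVP in the gas phase, came out 0.5 kcal/mol too large, which counts as a hit.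

The Z-alkene path is favoured over the E-alkene path, of the paths computed, and the barrier in electronic energy above the minimum at the reactant end of the path at ωB97M-V/def2-TZVP//B3LYP-D3(BJ)/def2-SVP in the gas phase of the Z-alkene path lies 6.5 kcal/mol below that of the E-alkene path.

What of the two transition states? The bond to look at is the breaking one, C7-C9. Bond orders are Wiberg bond orders in the IAO basis, at B3LYP-D3(BJ)/def2-SVP. C7-C9 at the E-alkene transition state, 2.28 Å, and that bond at the Z-alkene transition state, 2.26 Å, are about the same. The transition state is late in both paths.

Next come the two open products, which differ in the arrangement at the new alkene. The reaction energy in electronic energy between the minima at the two ends of the path at ωB97M-V/def2-TZVP//B3LYP-D3(BJ)/def2-SVP in the gas phase on the E-alkene path, 22.4 kcal/mol, and that on the Z-alkene path, 22.9 kcal/mol, are about the same.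

The functional used for the geometries supplies a second pair of numbers. The calculation also yields a barrier on the E-alkene path of 34.4 kcal/mol in electronic energy above the minimum at the reactant end of the path at B3LYP-D3(BJ)/def2-SVP in the gas phase. Next to it stands a barrier on the Z-alkene path of 27.1 kcal/mol in electronic energy above the minimum at the reactant end of the path at B3LYP-D3(BJ)/def2-SVP in the gas phase.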